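`[H]/[N:7]=[C:9](C(N)=O)/[CH:2]=[C:4](/C)[NH2:6]`

Two bonds to hydrogen carry this step: N6-H6 breaks and N7-H6 forms. The reaction as drawn is `[H]/[N:7]=[C:9](C(N)=O)/[CH:2]=[C:4](/C)[NH2:6]>>[H]/[N:6]=[C:4](C)/[CH:2]=[C:9](/C(N)=O)[NH2:7]`. H6 leaves the amino nitrogen N6, which sits on C4 next to the methyl group, and lands on the imine nitrogen N7, which sits on C9 next to the amide group. The carbon chain between the two nitrogens has to redraw itself in the same step. C4-N6 rises to a double bond, C4-C2 drops to a single bond, C9-C2 rises to a double bond, and C9-N7 drops to a single bond. The starting material `[H]/[N:7]=[C:9](/[CH:2]=[C:4](/C)[NH2:6])C(N)=O` is an amino-substituted alkene joined to an imine, and so is the product `[H]/[N:6]=[C:4](C)/[CH:2]=[C:9](\[NH2:7])C(N)=O`, with the two ends swapped. At the saddle point the reacting atoms H6, N6, C4, C2, C9 and N7 form a ring of six atoms.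

The saddle point and the minima on either side of it were optimised at B3LYP-D3(BJ)/def2-SVP, and every other level is a single point on those geometries. For a chemist reading such a result, the questions are practical ones. How high is the climb for moving H6 across? How much does that number move when the same structures are evaluated with another functional and basis set? What does the dispersion term contribute? What separates the two ends in energy?

A word on conventions: what follows is electronic energy at B3LYP-D3(BJ)/def2-SVP in the gas phase wherever nothing else is named, with each barrier counted from the minimum at the reactant end of the path. For the climb, on the geometries optimised at B3LYP-D3(BJ)/def2-SVP, the saddle point's and those of the minima on both sides, the barrier in electronic energy above the minimum at the reactant end of the path in the gas phase comes to 5.6 kcal/mol at B3LYP/def2-SVP, 7.8 kcal/mol at ωB97M-V/def2-TZVP and 5.7 kcal/mol at B3LYP-D3(BJ)/def2-SVP.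

The two ends of the path come next. At the geometry's own level the calculation gives a reaction energy of -0.9 kcal/mol in electronic energy between the minima at the two ends of the path at B3LYP-D3(BJ)/def2-SVP in the gas phase. With the dispersion term left out it gives a reaction energy of -0.9 kcal/mol in electronic energy between the minima at the two ends of the path at B3LYP/def2-SVP//B3LYP-D3(BJ)/def2-SVP in the gas phase. The third level gives a reaction energy of -0.9 kcal/mol in electronic energy between the minima at the two ends of the path at ωB97M-V/def2-TZVP//B3LYP-D3(BJ)/def2-SVP in the gas phase.

Now the shifts in the climb against the geometry's own level. As for the dispersion term, at B3LYP-D3(BJ)/def2-SVP, in electronic energy, the D3(BJ) dispersion term moves the barrier, counted from the minimum at the reactant end of the path, by 0.2 kcal/mol, which counts as about the same. As for the change of functional and basis set, going from B3LYP-D3(BJ)/def2-SVP to ωB97M-V/def2-TZVP//B3LYP-D3(BJ)/def2-SVP, in electronic energy in the gas phase, raises the barrier, counted from the minimum at the reactant end of the path, by 2.1 kcal/mol.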